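Student: When someone quotes "the barrier" for the addition of `[CH2:9]=[C:7](C)/[CH:4]=[CH:8]/Cl` to `[CH2:1]=[CH:3]C=O`, which number do they mean?

Tutor: Let us begin with the structures as drawn. The four-carbon unit of the first molecule runs C9, C7, C4, C8. C7 carries a methyl group and C8 carries the chlorine. In the second molecule C1 is a plain methylene end and C3 bears the aldehyde group. The bonds C9-C3 and C8-C1 form, which closes a six-membered ring in `C[C:7]1=[CH:4][C@H:8](Cl)[CH2:1][C@@H:3](C=O)[CH2:9]1`. C7-C4 rises to a double bond, while C9-C7, C4-C8 and C3-C1 each drop to a single bond. At the transition state the reacting atoms form a ring of six atoms, in the exo shape, with the aldehyde's carbonyl group s-cis to the reacting C3-C1 double bond.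

Before any number, here is what one would expect from the structures alone. The forecaster reasoned that the aldehyde group makes its alkene eager to accept electrons and that the methyl group should help the other partner. It thought that the chlorine would mainly polarize C8. The forecaster judged that joining C3 to C9 is the less natural pairing of the polarized ends, and it expected the exo and s-cis arrangement to add some cost. The barrier should then lie somewhat above that of a well-paired case. For the reaction energy, the forecaster argued that two pi bonds are traded for two sigma bonds, and it expected the usual strong release of energy.

Now a convention is needed: what follows is electronic energy at ωB97M-V/def2-TZVP on geometries from B3LYP-D3(BJ)/def2-SVP in the gas phase wherever nothing else is named, with each barrier counted from the separated molecules. For this saddle point the calculation finds a barrier in electronic energy above the separated molecules at ωB97M-V/def2-TZVP//B3LYP-D3(BJ)/def2-SVP in the gas phase that comes to 19.0 kcal/mol. On that height, the blind forecast of 22.0 kcal/mol for the barrier in electronic energy above the separated molecules at ωB97M-V/def2-TZVP//B3LYP-D3(BJ)/def2-SVP in the gas phase came out 3.0 kcal/mol too high. Across the whole step there is a reaction energy in electronic energy between the separate, relaxed molecules of the two sides at ωB97M-V/def2-TZVP//B3LYP-D3(BJ)/def2-SVP in the gas phase that comes to -48.2 kcal/mol. The blind forecast of -36.0 kcal/mol for the reaction energy in electronic energy between the separate, relaxed molecules of the two sides at ωB97M-V/def2-TZVP//B3LYP-D3(BJ)/def2-SVP in the gas phase came out 12.2 kcal/mol too high.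

The next question is from where the count starts. The two partners can form a complex, and with that as the zero the same saddle point has a barrier in electronic energy above the complex of the two partners at ωB97M-V/def2-TZVP//B3LYP-D3(BJ)/def2-SVP in the gas phase that comes to 19.8 kcal/mol. At the level of the geometries, counted from the complex of the two partners the barrier in electronic energy at B3LYP-D3(BJ)/def2-SVP in the gas phase is 2.8 kcal/mol higher than counted from the separated molecules. The depth of the complex is no sharp number here: in a double-zeta basis close partners borrow each other's basis functions, and that lowers both the complex and the transition state by a few kcal/mol against the separated molecules.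

Then comes the level of theory. Keeping the structures of the saddle point and of the minima on both sides as B3LYP-D3(BJ)/def2-SVP gave them, the barrier in electronic energy above the separated molecules in the gas phase is 11.7 kcal/mol at B3LYP-D3(BJ)/def2-SVP, 15.9 kcal/mol at B3LYP-D3(BJ)/def2-TZVP, 9.8 kcal/mol at PBE0-D3(BJ)/def2-SVP, 13.0 kcal/mol at PBE0-D3(BJ)/def2-TZVP and 19.0 kcal/mol at ωB97M-V/def2-TZVP. Against the geometry's own level, in electronic energy in the gas phase, the change from B3LYP-D3(BJ)/def2-SVP to B3LYP-D3(BJ)/def2-TZVP//B3LYP-D3(BJ)/def2-SVP raises the barrier, counted from the separated molecules, by 4.1 kcal/mol. With the other functional, in electronic energy in the gas phase, the change from B3LYP-D3(BJ)/def2-SVP to PBE0-D3(BJ)/def2-SVP//B3LYP-D3(BJ)/def2-SVP lowers the barrier, counted from the separated molecules, by 1.9 kcal/mol. With that functional and the other basis, in electronic energy in the gas phase, the change from B3LYP-D3(BJ)/def2-SVP to PBE0-D3(BJ)/def2-TZVP//B3LYP-D3(BJ)/def2-SVP raises the barrier, counted from the separated molecules, by 1.3 kcal/mol.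

The medium stands at the end. For acetonitrile, going from the gas phase to the SMD (solvation model based on density) continuum model of acetonitrile at B3LYP-D3(BJ)/def2-SVP, in electronic energy, moves the barrier, counted from the separated molecules, by 0.5 kcal/mol, which counts as about the same. For toluene, going from the gas phase to the SMD (solvation model based on density) continuum model of toluene at B3LYP-D3(BJ)/def2-SVP, in electronic energy, moves the barrier, counted from the separated molecules, by 0.3 kcal/mol, which counts as about the same.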